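Two bonds have to be made in `C[CH:3]=[N+:8]=[N-:7].C1CC[C:4](=[S:5])C1>>C[C@H:3]1[N:8]=[N:7][C:4]2(CCCC2)[S:5]1`: C3-S5 and N7-C4. No atom loses a neighbour in the drawing: C3-N8 drops to a single bond, and S5-C4 drops to a single bond.

Let us read the two partners slowly. In `C[CH:3]=[N+:8]=[N-:7]` a chain of three atoms runs C3, N8, N7, and C3 carries a methyl group and one hydrogen. N8 bears the formal positive charge and N7 the formal negative charge. In `[S:5]=[C:4]1CCCC1` the carbon C4 belongs to a five-membered carbon ring and holds S5 by a double bond. Now look at `C[C@H:3]1[N:8]=[N:7][C:4]2(CCCC2)[S:5]1`. C3 and C4 are joined through S5 on one side and through N8 and N7 on the other, so a new ring closes, with five atoms: C3, N8, N7, C4 and S5. C4 stands in both rings, and the formal charges on N8 and N7 are gone. Each end of the three-atom chain has taken a new partner: C3 is bonded to S5, and N7 is bonded to C4.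

The step drawn here, read from left to right, is a 1,3-dipolar cycloaddition of a diazo compound to a thiocarbonyl group.

We fix our terms before we walk along the path. The level is B3LYP-D3(BJ)/def2-SVP in the gas phase and the energies are given in electronic energy, unless something else is named; a barrier is counted from the complex of the two partners. By bond order is meant the Wiberg bond order in the IAO basis, by charge the IAO charge. The path runs in one stage.

We start at the reactant end, and our eyes go to C3 and S5, and to N7 and C4. In the calculation, 1% into the stretch of the path in which the bonds change, the electronic energy at B3LYP-D3(BJ)/def2-SVP in the gas phase stands at 2.2 kcal/mol above the complex of the two partners; C3-S5 is 2.87 Å long (bond order 0.06), N7-C4 is 2.71 Å long (0.07).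

Now to the top of the climb. Where does the transition state lie? The transition state lies at 40% of the stretch of the path in which the bonds change. How high does it stand? The climb comes out as a 7.5 kcal/mol barrier in electronic energy above the complex of the two partners at B3LYP-D3(BJ)/def2-SVP in the gas phase. Beside it we write an 8.6 kcal/mol barrier in electronic energy above the complex of the two partners at ωB97M-V/def2-TZVP//B3LYP-D3(BJ)/def2-SVP in the gas phase. How far have the bond changes come at that point? Judged by how far the bond changes have come at the transition state, 30% on average (under 40% early, over 60% late), the transition state is early; the per cent of the stretch says where it lies on the way, which is another measure.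

We return to the pairs C3 and S5, N7 and C4. On the computed path, 40% into the stretch of the path in which the bonds change, the electronic energy at B3LYP-D3(BJ)/def2-SVP in the gas phase stands at 7.5 kcal/mol above the complex of the two partners; C3-S5 is 2.47 Å long (bond order 0.31), N7-C4 is 2.26 Å long (0.30). At 40% of that stretch the path is not yet at its end: the energy there lies 32.1 kcal/mol above the minimum at the product end of the path. The calculation finds a reaction energy of -24.6 kcal/mol in electronic energy between the minima at the two ends of the path at B3LYP-D3(BJ)/def2-SVP in the gas phase. On the same geometries the more reliable ωB97M-V/def2-TZVP gives this step a reaction energy of -32.4 kcal/mol.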